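How high is the barrier of this step, `C/[C:5](N)=[C:7](/N)[O:3][CH:2]=O>>C[C@:5](N)([CH:2]=O)[C:7](N)=[O:3]`, and which bonds have to be made and broken on the way across it?

C5-C2 has to be made and C2-O3 has to be broken. The steps classed with this one are steps that start from one molecule, taken from a public data set and computed anew; they share one pattern of bonds with it: a carbon-carbon bond forms, a carbon-oxygen bond breaks, a carbon-oxygen single bond becomes a double bond and a carbon-carbon double bond becomes a single bond. Of a structure only the changing bonds, and which of them have an atom in common, decide on membership; 10 non-hydrogen atoms is the largest member's size.

Now look at the reactant atom by atom. C5 and C7 are joined by a double bond. C5 carries a methyl group and an amino group. C7 carries an amino group and O3. O3 links C7 to C2, and C2 carries one hydrogen and a doubly bonded oxygen. The molecule is an enol formate with an amino group on each alkene carbon. C5 and C2 have no bond between them as drawn; the chain C5, C7, O3, C2 connects them through three bonds. At the saddle point these four reacting atoms form a ring of four atoms.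

Two further bonds change their order. C7-O3 rises to a double bond. C7-C5 drops to a single bond.

The product is an amide with an aldehyde group on the carbon next to the amide carbon. The new C5-C2 bond gives C5 four different substituents: the methyl group, the amino group, the aldehyde carbon C2 and the amide carbon C7. C5 is a stereocentre, and the product is drawn as one enantiomer. C7 now bears its amino group and the doubly bonded O3.

In this class one molecule passes through the saddle point; level, geometries and harmonic frequencies: B3LYP-D3(BJ)/def2-SVP; an ideal gas, 298.15 K, 1 atm; barriers count from the minimum at the reactant end of the path. To reach a free energy of activation the electronic barrier is corrected for zero-point energy, for thermal enthalpy and, through minus the temperature times its change, for entropy. This step's barrier: 35.3 kcal/mol in electronic energy, 34.3 kcal/mol in free energy; the correction is -1.0 kcal/mol. Counted over 79 of the class's steps, the correction has a median of -1.8 kcal/mol; the middle four fifths reach from -3.5 kcal/mol to -0.3 kcal/mol; the step told here lies inside that range. For a further step of the class: its electronic barrier less 1.8 kcal/mol, margin 1.7 kcal/mol: enough in at least four of five counted steps. 35.3 kcal/mol less 1.8 kcal/mol leaves 33.5 kcal/mol; computed: 34.3 kcal/mol; the gap, 0.8 kcal/mol, lies inside the margin.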